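`CC(C)/[CH:6]=[S+:1]/[O-:9].CN(C)C(=O)[CH:3]=[CH2:4]>>CC(C)[C@@H:6]1[S:1][O:9][CH2:4][C@H:3]1C(=O)N(C)C`

`CC(C)/[CH:6]=[S+:1]/[O-:9].c1coc([CH:3]=[CH2:4])c1>>CC(C)[C@@H:6]1[S:1][O:9][CH2:4][C@H:3]1c1ccco1`

Taken from left to right as drawn, the one reaction is a 1,3-dipolar cycloaddition of a sulfine (a thiocarbonyl oxide) to an alkene and so is the other.

Both reactions start from the same sulfine: C6 carries an isopropyl group and a hydrogen and is double-bonded to S1, and S1 is bonded to O9. S1 has a formal positive charge and O9 a formal negative one. The other molecule on the left-hand side is in each case an alkene with a double bond between C3 and C4, where C4 is the bare methylene end. The right-hand side of each reaction is a single molecule, with a ring of five atoms running C6, S1, O9, C4, C3 and back to C6. That ring has two bonds the left-hand side lacks: C6-C3 and O9-C4. C6-S1 drops to a single bond, and C3-C4 drops to a single bond. The formal charges on S1 and O9 are gone. One group separates the two reactions. In the dimethylcarbamoyl member, C3 bears the dimethylcarbamoyl group, attached through its carbonyl carbon. In the 2-furyl member, C3 bears a furan ring, attached through the ring carbon next to the ring oxygen. On both sides of each reaction, that group sits directly on C3, an atom whose bonds change.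

What is compared throughout is the electronic reaction energy in the gas phase; lower means more negative or less positive, and a lower member is named only where the two differ by more than 1.0 kcal/mol; structures are not part of the comparison: reactants and products are those optimised at B3LYP-D3(BJ)/def2-SVP for both levels; for both members the reaction energy is taken between the separate, relaxed molecules of the two sides, right-hand side less left-hand side.

The dimethylcarbamoyl member's reaction energy at B3LYP/def2-SVP amounts to -35.5 kcal/mol, the 2-furyl member's to -31.0 kcal/mol: the dimethylcarbamoyl member is lower in reaction energy by 4.5 kcal/mol.

The reaction energies at B3LYP-D3(BJ)/def2-SVP are -45.3 kcal/mol (the dimethylcarbamoyl member) and -40.1 kcal/mol (the 2-furyl member): a difference of 5.2 kcal/mol, and the dimethylcarbamoyl member lies lower.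

Subtracting the dimethylcarbamoyl member's reaction energy from the 2-furyl member's gives the energy of a formal exchange: the 2-furyl member's reaction forwards, the dimethylcarbamoyl member's backwards.

On going from B3LYP/def2-SVP to B3LYP-D3(BJ)/def2-SVP the reaction energy of the dimethylcarbamoyl member shifts by -9.8 kcal/mol, the one of the 2-furyl member by -9.1 kcal/mol; the difference between the two changes by 0.7 kcal/mol, from +4.5 kcal/mol to +5.2 kcal/mol.

The count for this class covers 480 pairs built from 376 reactions: one reaction energy shifts by 9.4 kcal/mol and a pair's difference by 0.5 kcal/mol (median sizes); in eight pairs out of ten the difference changes by 1.2 kcal/mol at most; a lower member is named at B3LYP/def2-SVP in 372 pairs; at B3LYP-D3(BJ)/def2-SVP that member stays lower in 347, gives way in none, and the call is too close in 25; this pair was itself counted.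

In the case of one more pair from this class, no correction is applied: the difference at B3LYP/def2-SVP is taken over at B3LYP-D3(BJ)/def2-SVP, and eight times out of ten that misses by 1.2 kcal/mol or less; the ranking is kept in 347 of 372 ranked pairs; one reaction energy alone shifts by 9.4 kcal/mol in the median, at least double the 0.5 kcal/mol of a difference; agreement between the two settings is counted; the accuracy of either level is a separate matter.

Held against that rule, this pair's difference changes by 0.7 kcal/mol, within the rule's 1.2 kcal/mol; the dimethylcarbamoyl member stays the lower member, at B3LYP/def2-SVP and at B3LYP-D3(BJ)/def2-SVP.

How often such an estimate holds was counted on some computed cases of the class; for further cases it may hold less often.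

A basis as small as def2-SVP describes oxidised sulfur poorly. With the geometries unchanged, a better level, ωB97M-V/def2-TZVP, gives reaction energies of -36.6 kcal/mol for the dimethylcarbamoyl member and -33.0 kcal/mol for the 2-furyl member.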